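What sits on the reacting atoms? In `O=[C:7]=[CH:5]Br`, C5 carries a bromine and a hydrogen and is double-bonded to C7, and C7 carries a doubly bonded oxygen. In `O=[N+]([O-])c1cccc([CH:8]=[O:1])c1`, C8 is a carbonyl carbon double-bonded to O1. C8 also carries a hydrogen and a benzene ring, and that ring has a nitro group meta to C8.

What becomes of these atoms? The change as drawn is `O=[C:7]=[CH:5]Br.O=[N+]([O-])c1cccc([CH:8]=[O:1])c1>>O=[N+]([O-])c1cccc([C@H:8]2[C@H:5](Br)[C:7](=O)[O:1]2)c1`. C5-C8 and C7-O1 are the two bonds that form. C5-C7 drops to a single bond, and C8-O1 drops to a single bond. The product holds a four-membered ring. In it C5 keeps the bromine and C8 keeps the benzene ring. As drawn, from left to right, this step is a [2+2] cycloaddition of a ketene with a carbonyl compound to a beta-lactone.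

Where do the structures of this path come from? The saddle point and the minima on both sides were optimised at B3LYP-D3(BJ)/def2-SVP in the gas phase. Every other level here is a single point on those structures. That leaves several questions open. What does a change to B3LYP/6-31G(d) do to the barrier? What does a change to M06-2X/6-31G(d) do to it?

From here on energies enter the account, and unless something else is named, an energy here is an electronic energy at B3LYP-D3(BJ)/def2-SVP in the gas phase, and a barrier is counted from the separated molecules. Taking the first of the two single points, set against B3LYP-D3(BJ)/def2-SVP, B3LYP/6-31G(d)//B3LYP-D3(BJ)/def2-SVP raises the barrier, counted from the separated molecules, by 3.7 kcal/mol, both in electronic energy in the gas phase. The second single point uses the same basis set with another functional. For it, set against B3LYP-D3(BJ)/def2-SVP, M06-2X/6-31G(d)//B3LYP-D3(BJ)/def2-SVP raises the barrier, counted from the separated molecules, by 4.5 kcal/mol, both in electronic energy in the gas phase.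

How high is the barrier at each level, then? Keeping the structures of the saddle point and of the minima on both sides as B3LYP-D3(BJ)/def2-SVP gave them, the barrier in electronic energy above the separated molecules in the gas phase is 12.1 kcal/mol at B3LYP-D3(BJ)/def2-SVP, 15.8 kcal/mol at B3LYP/6-31G(d) and 16.5 kcal/mol at M06-2X/6-31G(d).

Now the energy of the whole step, from the two separate molecules to the product. The step has a reaction energy in electronic energy between the separate, relaxed molecules of the two sides at B3LYP-D3(BJ)/def2-SVP in the gas phase that comes to -31.6 kcal/mol. Beside it stands a reaction energy in electronic energy between the separate, relaxed molecules of the two sides at B3LYP/6-31G(d)//B3LYP-D3(BJ)/def2-SVP in the gas phase that comes to -27.5 kcal/mol. The third value in the calculation is a reaction energy in electronic energy between the separate, relaxed molecules of the two sides at M06-2X/6-31G(d)//B3LYP-D3(BJ)/def2-SVP in the gas phase that comes to -36.7 kcal/mol.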